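The same two molecules, `[CH:8]#[N+:4][CH2-:7]` and `CCOC(=O)/[CH:3]=[CH:5]/C`, can join in two ways, and the paths differ in which end of the one meets which carbon of the other. The partner with the charged nitrogen carries a formal positive charge on N4 and a formal negative charge on C7, its methylene end. N4 also holds C8, the terminal carbon of a triple bond. The ester partner holds C3, which bears the ester group, and C5, which bears the methyl group, and these two carbons are joined by a double bond.

Path 1 is drawn as `[CH:8]#[N+:4][CH2-:7].CCOC(=O)/[CH:3]=[CH:5]/C>>CCOC(=O)[C@H:3]1[CH2:7][N:4]=[CH:8][C@@H:5]1C`. Here C8-C5 and C7-C3 form. Path 2 is drawn as `[CH:8]#[N+:4][CH2-:7].CCOC(=O)/[CH:3]=[CH:5]/C>>CCOC(=O)[C@H:3]1[CH:8]=[N:4][CH2:7][C@@H:5]1C`. Here C8-C3 and C7-C5 form. On each path two bonds form, the N4-C8 triple bond drops to a double bond, and the bond between the two carbons of the ester partner drops to a single bond. Both products as drawn hold a five-membered ring, with the ester group and the methyl group on neighbouring ring carbons. The difference lies in where the ring's carbon-nitrogen double bond stands. In `CCOC(=O)[C@H]1CN=C[C@@H]1C` its carbon is joined to the methyl-bearing ring carbon, and the methylene group is joined to the ester-bearing ring carbon. In `CCOC(=O)[C@H]1C=NC[C@@H]1C` its carbon is joined to the ester-bearing ring carbon, and the methylene group is joined to the methyl-bearing ring carbon.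

The drawings leave several matters open. How far has each new bond come at the transition state of its path? How high is each barrier? What separates the two transition states, and do the two products differ in energy?

The transition state has the ester carbonyl group s-cis to the reacting C3-C5 double bond on both paths, and the new bonds are the place to begin. Bond orders are Wiberg bond orders in the IAO basis and charges are IAO charges, at B3LYP-D3(BJ)/def2-SVP. Along the path that joins the methylene end to the ester-bearing carbon, C8-C5 stands at 29% of its change in bond order at the transition state of path 1, and C7-C3 stands at 17% of its change in bond order. Along the rival path, C8-C3 stands at 20% of its change in bond order at the transition state of path 2, and C7-C5 stands at 28% of its change in bond order.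

The discussion now turns to the barriers, and from here on the level is ωB97M-V/def2-TZVP//B3LYP-D3(BJ)/def2-SVP in the gas phase and the energies are given in electronic energy, unless something else is named; a barrier is counted from the separated molecules. Both paths set out from the same pair of molecules, which gives the two barriers a shared reference. Placed side by side, going from path 1 to path 2 raises the barrier in electronic energy above the separated molecules at ωB97M-V/def2-TZVP//B3LYP-D3(BJ)/def2-SVP in the gas phase by 1.9 kcal/mol, from 2.9 kcal/mol to 4.8 kcal/mol. On this comparison, path 1 is favoured over path 2, of the paths computed.

What, then, separates the two transition states? As for their position along the paths, the transition state is early in both paths. The charges offer a further view, beginning with the two atoms of the partner with the charged nitrogen that form the new bonds. The two paths are about the same in the charge on C8 and the charge on C7, all at the transition state. The two carbons of the ester partner come next. The calculation places -0.08 e on C5 at the transition state of path 1 and -0.26 e on C3. The matching charges at the rival saddle point are -0.21 e on C3 at the transition state of path 2 and -0.11 e on C5.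

The products remain to be compared, each with its own placing of the ring double bond. In the calculation, the reaction energy in electronic energy between the separate, relaxed molecules of the two sides at ωB97M-V/def2-TZVP//B3LYP-D3(BJ)/def2-SVP in the gas phase on path 1, -74.0 kcal/mol, and that on path 2, -73.3 kcal/mol, are about the same.

One further comparison of the barriers comes from the method behind the optimised structures: the barrier in electronic energy above the separated molecules at B3LYP-D3(BJ)/def2-SVP in the gas phase on path 1, 0.3 kcal/mol, is lower than that on path 2, 2.1 kcal/mol.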